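`C[Si](C)(C)C[C:4]1=[CH:6][C@H:9](C)[O:2]1>>C[Si](C)(C)C[C:4](/[CH:6]=[CH:9]/C)=[O:2]`

`CC[C:4]1=[CH:6][C@H:9](C)[O:2]1>>CC[C:4](/[CH:6]=[CH:9]/C)=[O:2]`

The two reactions drawn here belong to one class: read from left to right, each is a four-electron ring opening of a 2H-oxete.

In the (trimethylsilyl)methyl member and the ethyl member alike, the reactant holds a four-membered ring of one oxygen and three carbons, with one carbon-carbon double bond inside it. Around that ring the atoms run O2, C4, C6, C9 and back to O2: the double bond joins C4 and C6, C6 bears a hydrogen, and C9 is a stereocentre bearing a methyl group and a hydrogen. The change is the same in both: O2-C9 breaks and the ring opens, no new bond forms between atoms that were apart, O2-C4 rises to a double bond, C6-C9 rises to a double bond, and C4-C6 drops to a single bond. The one group that is changed sits on C4, an atom outside the breaking bond and directly bonded to O2, one end of that bond. In the (trimethylsilyl)methyl member it is a methylene carrying a silicon with three methyl groups; in the ethyl member it is a methylene carrying a methyl group. Each product is an open-chain ketone with C4 as its carbonyl carbon, bearing the changed group, and the double bond at C6 and C9 is drawn trans, next to the carbonyl.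

The numbers compared are electronic energies in the gas phase; the zero of both barriers is the reactant at its lowest located minimum; gaps of 1.0 kcal/mol or less are left uncalled; one set of geometries, from B3LYP-D3(BJ)/def2-SVP, serves both levels. At B3LYP/def2-SVP the calculation gives 22.7 kcal/mol for the (trimethylsilyl)methyl member and 24.1 kcal/mol for the ethyl member: the two lie 1.4 kcal/mol apart, and the (trimethylsilyl)methyl member has the lower barrier. At B3LYP-D3(BJ)/def2-SVP the barrier is 22.3 kcal/mol for the (trimethylsilyl)methyl member and 23.6 kcal/mol for the ethyl member, a gap of 1.3 kcal/mol with the (trimethylsilyl)methyl member as the lower. With the change of level the (trimethylsilyl)methyl member's barrier moves by -0.4 kcal/mol and the ethyl member's by -0.5 kcal/mol; the ethyl member's barrier less the (trimethylsilyl)methyl member's makes a gap of +1.4 kcal/mol before the change and of +1.3 kcal/mol after, a move of 0.1 kcal/mol. With 368 pairs of 264 reactions of this class counted, a barrier's move has a median size of 0.5 kcal/mol, a gap's move one of 0.2 kcal/mol, and eight of ten gaps move by no more than 0.4 kcal/mol; where the gap is called at B3LYP/def2-SVP, in 294 pairs, the order holds at B3LYP-D3(BJ)/def2-SVP in 290, turns in none and is too close to call in 4; the count takes in this pair too. As for a further pair of this class, take the gap at B3LYP/def2-SVP as the estimate of the gap at B3LYP-D3(BJ)/def2-SVP, usually to within 0.4 kcal/mol; a barrier by itself moves by 0.5 kcal/mol in the median, at least twice as far as a gap (0.2 kcal/mol); how true either level is lies outside these numbers. The gap of this pair moves by 0.1 kcal/mol, which lies within the 0.4 kcal/mol that covers eight cases of ten; the (trimethylsilyl)methyl member has the lower barrier at B3LYP/def2-SVP and at B3LYP-D3(BJ)/def2-SVP alike: the order holds.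

How often such an estimate holds was counted on some computed cases of the class; for further cases it may hold less often.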